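Reacting atoms and what sits on them, as drawn: `COC(=O)[C:5]#[N+:1][N-:4]C.c1csc([CH:9]=[O:3])c1>>COC(=O)[C:5]1=[N:1][N:4](C)[C@H:9](c2cccs2)[O:3]1`. The step drawn here, read from left to right, is a 1,3-dipolar cycloaddition of a nitrile imine to a carbonyl group.

Left-hand molecule: a chain of three atoms, C5, N1 and N4, whose two ends are the atoms that react. C5 carries a methyl ester group, with the ester's carbonyl carbon bonded directly to C5, and it has no hydrogen. C5-N1 is drawn as a triple bond. N1 has the formal plus charge and carries no group of its own, only its two neighbours in the chain. N4 has the formal minus charge and carries one methyl group.

Right-hand molecule: an aldehyde on a thiophene ring. C9 is the aldehyde carbon. It carries one hydrogen and the thiophene ring, attached through the ring carbon next to sulfur, and it has a double bond to O3. O3 has no other partner, and this molecule has no formal charges.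

Now the changes, by label. Two bonds form. C5-O3 joins the ester-bearing end of the chain to the carbonyl oxygen, and N4-C9 joins the methyl-bearing end to the aldehyde carbon. O3-C9 drops to a single bond. C5-N1 is triple on the left and double on the right. The ester group, the methyl on N4 and the thiophene ring are drawn unchanged.

New in the product is a ring made of O3, C5, N1, N4 and C9. C5 now bears the ester group, O3 and a double bond to N1. N4 bears its methyl group, N1 and C9. C9 bears its hydrogen, the thiophene ring, O3 and N4, and it is drawn as a stereocentre with a defined configuration. The product has no formal charges.

Both barriers count from the separated molecules, at B3LYP-D3(BJ)/def2-SVP, with geometries and harmonic frequencies of that level, as ideal gases at 298.15 K and 1 atm each; in this class two molecules meet at the saddle point. From electronic to Gibbs free energy a barrier adds three changes: zero-point energy, thermal enthalpy, and entropy times minus the temperature. A correction of +13.5 kcal/mol leads from 3.6 kcal/mol in electronic energy to 17.1 kcal/mol in free energy. Two molecules become one unit at the saddle point, so free motion turns into vibration: the entropy term alone comes to +13.0 kcal/mol. Four in five of 39 counted reactions of the class show a correction from +12.8 kcal/mol to +14.8 kcal/mol, median +13.7 kcal/mol; here it lies inside that range. For a further reaction of the class: its electronic barrier plus 13.7 kcal/mol, margin 1.1 kcal/mol: enough in at least four of five counted reactions. 3.6 kcal/mol plus 13.7 kcal/mol makes 17.3 kcal/mol; computed: 17.1 kcal/mol; the gap, 0.2 kcal/mol, lies inside the margin.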